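In `[H]/[N:5]=[CH:8]/N.C[CH:6](C)[CH2:7]N>>C[C:6](C)=[CH:7]N.N[CH2:8][NH2:5]` the bonds to make are C8-H7 and N5-H6, and the bonds to break are H7-C7 and H6-C6. A class here gathers steps in which the same bonds change; in this step a carbon-hydrogen bond forms, a hydrogen-nitrogen bond forms, two carbon-hydrogen bonds break, a carbon-carbon single bond becomes a double bond and a carbon-nitrogen double bond becomes a single bond; its fellow members are steps that start from two molecules, from a public data set, recomputed here. In the steps of one class the same bonds change and the same ones share an atom; the members have at most 9 non-hydrogen atoms. One partner, `[H]/[N:5]=[CH:8]/N`, is formamidine: C8 bears one hydrogen and an amino group and is double-bonded to N5, which bears one hydrogen of its own. The other partner, `C[CH:6](C)[CH2:7]N`, is isobutylamine, a primary amine. Its C7 is a methylene carbon bearing the amino group, and H7 is one of the two hydrogens there. Its C6 is the next carbon along, bearing two methyl groups and one hydrogen, H6. Both hydrogens that travel leave the amine and land on the amidine: the former H7 on C8 and the former H6 on N5. At the saddle point the reacting atoms C6, C7, H7, C8, N5 and H6 form a ring of six atoms. On the amine side C6-C7 rises to a double bond; on the amidine side C8-N5 drops to a single bond. The products are `C[C:6](C)=[CH:7]N`, an enamine whose C6 bears the two methyl groups and whose C7 bears one hydrogen and the amino group, and `N[CH2:8][NH2:5]`, methanediamine, whose C8 bears two hydrogens between two amino groups, one of them N5 with the former H6 on it. On geometries from B3LYP-D3(BJ)/def2-SVP throughout: electronic energies in the gas phase, with barriers from the separated molecules. From M06-2X/def2-TZVP to ωB97M-V/def2-TZVP this step's barrier goes from 57.7 kcal/mol to 59.0 kcal/mol: by +1.3 kcal/mol. That move has a median of +1.1 kcal/mol in its class (54 steps computed alike) and runs from +0.3 kcal/mol to +1.8 kcal/mol in eight of ten: this step lies inside that span. In eight of ten or more of these steps the class's median, added to the barrier at M06-2X/def2-TZVP, gave the barrier at ωB97M-V/def2-TZVP to within 0.8 kcal/mol: on a next step of the class computed alike allow for that much. If nothing is added, this step's barrier at M06-2X/def2-TZVP is 1.3 kcal/mol off the one at ωB97M-V/def2-TZVP; once the median is added the distance is 0.2 kcal/mol (the sum: 58.8 kcal/mol): within the allowance. This step is itself among the 54 steps counted.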